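`COCN=[C:7]=[N:2]COC.C[C:6](=[O:4])[OH:3]`

Two bonds have to be made here, N2-H3 and C7-O4, and one has to be broken, O3-H3, as you can read from `COCN=[C:7]=[N:2]COC.C[C:6](=[O:4])[OH:3]>>COC/N=[C:7](/[NH:2]COC)[O:4][C:6](C)=[O:3]`. What do you see on the left? You see C7 standing between two nitrogens, with a double bond to each, and a carboxylic acid whose H3 sits on O3, while O4 is the carbonyl oxygen on C6. Where does H3 go? It leaves O3 and ends on N2. And O4? It attaches to C7. Now look at the right side of the drawing: N2-C7 drops to a single bond, O4-C6 drops to a single bond, and C6-O3 rises to a double bond.

The step drawn here, read from left to right, is an addition of a carboxylic acid to a carbodiimide over a ring of six, giving the O-acylisourea.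

The saddle point and the minima on both sides were optimised at B3LYP-D3(BJ)/def2-SVP, and every other level you meet today is a single point on those geometries. So what is open? How high is the barrier at each level, what does each level give for the reaction energy, and how far does each barrier differ from the one at the geometry's own level?

Energies are given in electronic energy at B3LYP-D3(BJ)/def2-SVP in the gas phase, unless something else is named, and a barrier is counted from the separated molecules. Start with the geometry's own level, where the step has a barrier in electronic energy above the separated molecules at B3LYP-D3(BJ)/def2-SVP in the gas phase that comes to 2.8 kcal/mol. Now keep the basis set and change the functional: there the calculation has a barrier in electronic energy above the separated molecules at PBE0-D3(BJ)/def2-SVP//B3LYP-D3(BJ)/def2-SVP in the gas phase that comes to 2.0 kcal/mol. And the remaining level? For that one you get a barrier in electronic energy above the separated molecules at M06-2X/def2-TZVP//B3LYP-D3(BJ)/def2-SVP in the gas phase that comes to 10.4 kcal/mol.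

Now the reaction energies, in the same order of levels. You begin with a reaction energy in electronic energy between the separate, relaxed molecules of the two sides at B3LYP-D3(BJ)/def2-SVP in the gas phase that comes to -23.4 kcal/mol. Next stands a reaction energy in electronic energy between the separate, relaxed molecules of the two sides at PBE0-D3(BJ)/def2-SVP//B3LYP-D3(BJ)/def2-SVP in the gas phase that comes to -26.7 kcal/mol. The remaining level contributes a reaction energy in electronic energy between the separate, relaxed molecules of the two sides at M06-2X/def2-TZVP//B3LYP-D3(BJ)/def2-SVP in the gas phase that comes to -20.2 kcal/mol.

What about the shifts in the barrier, measured against the geometry's own level? Take the level that shares its basis set: in electronic energy in the gas phase, the change from B3LYP-D3(BJ)/def2-SVP to PBE0-D3(BJ)/def2-SVP//B3LYP-D3(BJ)/def2-SVP moves the barrier, counted from the separated molecules, by 0.8 kcal/mol, which counts as about the same. And for the remaining level, in electronic energy in the gas phase, the change from B3LYP-D3(BJ)/def2-SVP to M06-2X/def2-TZVP//B3LYP-D3(BJ)/def2-SVP raises the barrier, counted from the separated molecules, by 7.6 kcal/mol.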